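In both members the alkyne `C[C:2]#[C:1]c1ccc(C#N)cc1` carries a methyl group on C2 and a para-cyanophenyl ring on C1. The other partner is the nitrile ylide `[CH2-:4][N+:7]#[C:6]C` in the methyl member and `[CH:6]#[N+:7][CH2-:4]` in the hydrogen member. Its methylene end is C4, N7 stands next to it, and C6 lies beyond N7. The reactions are drawn as `C[C:6]#[N+:7][CH2-:4].C[C:2]#[C:1]c1ccc(C#N)cc1>>C[C:6]1=[N:7][CH2:4][C:2](C)=[C:1]1c1ccc(C#N)cc1` for the methyl member and `[CH:6]#[N+:7][CH2-:4].C[C:2]#[C:1]c1ccc(C#N)cc1>>C[C:2]1=[C:1](c2ccc(C#N)cc2)[CH:6]=[N:7][CH2:4]1` for the hydrogen member. The two new bonds are C6-C1 and C4-C2. Each product as drawn holds a five-membered ring. Only the group on C6 differs: a hydrogen in one member, a methyl group in the other. That group stands directly on an atom that gains a bond, while C4, the other reacting end of the same partner, carries the same two hydrogens in both members.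

From the structures alone, a methyl group on C6 would act in two opposing ways. The forecaster reasoned that it should donate into the nitrilium fragment and raise the occupied orbitals of the dipole, and it expected that to lower the barrier slightly. The forecaster expected a penalty from a methyl group on the very carbon that must approach C1 with its aryl ring. The forecaster thought that the methyl group should also stabilise the free ylide, which would work against the methyl member. The forecaster concluded that these last two effects should outweigh the electronic help, and that the hydrogen member should have the marginally lower barrier.

Energies are given in electronic energy at ωB97M-V/def2-TZVP//B3LYP-D3(BJ)/def2-SVP in the gas phase, unless something else is named, and a barrier is counted from the complex of the two partners. The blind forecast that the hydrogen member would have the lower barrier does not hold: the barrier in electronic energy above the complex of the two partners at ωB97M-V/def2-TZVP//B3LYP-D3(BJ)/def2-SVP in the gas phase for the methyl member, 12.5 kcal/mol, is lower than that for the hydrogen member, 14.8 kcal/mol. On the size of the gap, the blind forecast of 1.5 kcal/mol for the gap by which the hydrogen member would lie below the other, both barriers taken in electronic energy above the complex of the two partners at ωB97M-V/def2-TZVP//B3LYP-D3(BJ)/def2-SVP in the gas phase, came out 3.8 kcal/mol too large. In the calculation, the barrier in electronic energy above the complex of the two partners at ωB97M-V/def2-TZVP//B3LYP-D3(BJ)/def2-SVP in the gas phase of the methyl member lies 2.3 kcal/mol below that of the hydrogen member.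

Now the two transition states. By bond order is meant the Wiberg bond order in the IAO basis, at B3LYP-D3(BJ)/def2-SVP. The group stands on C6. The bond to ask about is C6-C1, and then C4-C2. The two members are about the same in the mean share of their change in bond order that the two forming bonds have made, the share of its change in bond order that C6-C1 has made and the share of its change in bond order that C4-C2 has made, all at the transition state. Along the path, the transition state is early in both members. How evenly do the two forming bonds change? The synchronicity at the transition state of the hydrogen member, 0.81, is larger than that at the transition state of the methyl member, 0.75.

The step then ends at the ring products. The reaction energy in electronic energy between the minima at the two ends of the path at ωB97M-V/def2-TZVP//B3LYP-D3(BJ)/def2-SVP in the gas phase for the hydrogen member, -89.0 kcal/mol, is higher than that for the methyl member, -90.3 kcal/mol.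

The methyl member also has a barrier of 10.7 kcal/mol in electronic energy above the complex of the two partners at B3LYP-D3(BJ)/def2-SVP in the gas phase for the methyl member. The hydrogen member has a barrier of 13.7 kcal/mol in electronic energy above the complex of the two partners at B3LYP-D3(BJ)/def2-SVP in the gas phase for the hydrogen member.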